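What changes, atom by atom, when this molecule becomes the other one?

Start with the groups on the drawing, `C[Si](C)(C)[C:2](/[CH:4]=[N:7]/C)=[N+:9]=[N-:8]>>C[Si](C)(C)[c:2]1[cH:4][n:7](C)[n:8][n:9]1`: a trimethylsilyl group sits on C2, a methyl group on N7 and a single hydrogen on C4.

As drawn, from left to right, this step is a ring closure of an alpha-diazoimine to a 1,2,3-triazole.

The molecule on the left is an open chain. N9 and N8 make up the diazo unit on C2, with the formal positive charge on N9 and the formal negative charge on N8. C4 and N7 make up the imine unit, with a double bond between them. Read along the backbone, N8, N9, C2, C4 and N7 form a chain of five atoms, and N8 and N7 stand at its two ends.

The molecule on the right has a five-membered ring of two carbons and three nitrogens, and it carries no formal charges as drawn.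

The one new bond is N7-N8, and it closes the ring. N7-C4 and C2-N9 drop to single bonds, and C4-C2 gains double-bond character. N7, the imine nitrogen on the left, becomes a ring nitrogen bearing the methyl group, and N8 changes from a chain end into its neighbour in the ring.

A reaction energy here is the product side's energy less the reactant side's, taken between the reactant and the product, each at its lowest located minimum; throughout this class one molecule becomes another; geometries, harmonic frequencies and energies are all computed at B3LYP-D3(BJ)/def2-SVP in the gas phase; free energies are for ideal gases at 298.15 K, each species at 1 atm.

For this step the calculation gives a reaction energy of -14.6 kcal/mol in electronic energy and of -12.7 kcal/mol in free energy: its correction is +1.9 kcal/mol.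

The entropy term alone comes to +0.7 kcal/mol: as many molecules leave as entered, and what changes is mostly vibration; the rest of the correction, +1.2 kcal/mol, is zero-point energy and thermal enthalpy.

For the 14,077 computed steps of whatever class in which one molecule becomes another, the largest with 26 non-hydrogen atoms, around a median of 0.0 kcal/mol, four in five of the corrections lie from -1.7 kcal/mol to +2.8 kcal/mol; a step of an unknown class can go by its electronic reaction energy alone, give or take 2.8 kcal/mol.

Narrowed to this class (92 counted steps) the median correction is +3.1 kcal/mol and four in five fall between +2.3 kcal/mol and +3.7 kcal/mol; the step told here stands under that range.

To estimate the reaction energy in free energy of a further step of this class, add 3.1 kcal/mol to its electronic reaction energy and allow 0.8 kcal/mol, as far as that range reaches from the median; neither margin says how accurate a reaction energy is at this level: each measures the spread of the correction.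

On this step the coarser rule adds nothing: -14.6 kcal/mol against -12.7 kcal/mol computed, 1.9 kcal/mol apart, inside the coarser rule's margin of 2.8 kcal/mol.

By the class's median, -14.6 kcal/mol plus 3.1 kcal/mol, the estimate for this step is -11.5 kcal/mol: a gap of 1.2 kcal/mol to the computed -12.7 kcal/mol, outside the class's margin of 0.8 kcal/mol; here the class's rule comes nearer.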